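`NC[N:8]=[C:4]=O.N=[CH2:9]`

The single change between the two reactions is the group on N8 of the isocyanate: an aminomethyl group in `NCN=C=O`, an isopropyl group in `CC(C)N=C=O`. The other reactant, `C=N`, is common to both members. The labelled equation of the aminomethyl member is `NC[N:8]=[C:4]=O.N=[CH2:9]>>[H]/N=[CH:9]\[C:4](=O)[NH:8]CN`, and that of the isopropyl member is `CC(C)[N:8]=[C:4]=O.N=[CH2:9]>>[H]/N=[CH:9]\[C:4](=O)[NH:8]C(C)C`. In each reaction the imine carbon C9 gives up its hydrogen H9 and becomes attached to the isocyanate carbon C4. The bond C4-C9 forms, N8-H9 forms and C9-H9 breaks. In the drawn structures N8-C4 drops to a single bond, and the product is an amide that carries the imine carbon on its carbonyl carbon. At the transition state the reacting atoms C4, C9, H9 and N8 form a ring of four atoms. The varied group therefore sits directly on an atom that receives a bond, N8, and next to C4; C9 and H9 belong to the other molecule.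

Three questions are open. How high is the barrier of each member? Does the group on N8 alter the geometry of the four-membered ring, or the charge on the nitrogen that takes up H9? Where does each step come out in energy?

For the energies, barriers are counted from the separate reactants, each as the data set optimised it on its own; unless something else is named they are given in electronic energy, in the gas phase, at B3LYP-D3/TZVP. The energies are the RGD1 data set's own, at B3LYP-D3/TZVP; the set assigned each saddle point to its reaction with a trained classifier and reports no path followed from any of them at a DFT level; bond orders and charges are ours, at B3LYP-D3(BJ)/def2-SVP on the data set's geometries. With the convention in place, the two barriers can be set side by side: from the isopropyl member to the aminomethyl member the barrier in electronic energy at B3LYP-D3/TZVP in the gas phase (above the separate reactants, each as the data set optimised it on its own) goes down by 2.7 kcal/mol, from 66.0 kcal/mol to 63.3 kcal/mol.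

The transition states come next, and for them bond orders are Wiberg bond orders in the IAO basis and charges are IAO charges, at B3LYP-D3(BJ)/def2-SVP on the data set's geometries. The varied group stands on N8. The atom to ask about is N8 itself, where the calculation finds N8 with a charge of -0.43 e at the transition state of the aminomethyl member and N8 with a charge of -0.41 e at the transition state of the isopropyl member. The bond to this atom, N8-H9, is taken with the other distances of the ring and the charges of the remaining reacting atoms: the two members are about the same in the C4-C9 distance, the N8-H9 distance, the C9-H9 distance, the charge on C9, the charge on H9 and the charge on C4, all at the transition state. How do the two new bonds stand to each other at the saddle point? The computed bond orders settle this for one member only: at the transition state of the isopropyl member, C4-C9 and N8-H9 are about equally far along. On the position of the saddle point between the reactant side and the product side, the transition state is central in both members. There remains the energy of the product amide in each member, and here the reaction energy in electronic energy at B3LYP-D3/TZVP in the gas phase (between the molecules of the two sides, each as the data set optimised it on its own) for the aminomethyl member, -21.9 kcal/mol, is lower than that for the isopropyl member, -18.6 kcal/mol.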